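The first reaction is `CC[CH2:8][O:2][C:5](N)=O>>CC[CH:8]=[O:2].N[CH:5]=O`. The second reaction is `[H]/N=[C:9](/[NH:1]N)[C:10](C)(C)[C:3]#N>>C[C:10](C)=[C:9]=N.N#[C:3][NH:1]N`. Which barrier stands higher, that of the propyl carbamate breaking up into propanal and formamide, or that of the cyano-bearing amidrazone breaking up into a ketenimine and a cyano hydrazine, and does the gap between them change on the way from electronic energy to free energy?

I take the first reaction alone. The reactant is `CC[CH2:8][O:2][C:5](N)=O`, a propyl carbamate. Reading from the left, I see a methyl group, a methylene group, then C8, another methylene carbon. C8 carries H8 and is bonded to O2. O2 leads to C5, the carbonyl carbon. C5 also carries an amino group and the carbonyl oxygen. The hydrogens of this molecule sit on the three carbons of the propyl chain and on the amino nitrogen.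

Now the changes. C5-O2 breaks. C8-H8 breaks. C5-H8 forms. C8-O2 rises to a double bond. I follow H8: it leaves C8 and lands on C5. At the transition state the reacting atoms C8, H8, C5 and O2 form a ring of four atoms.

I check the ends. One product is `CC[CH:8]=[O:2]`, propanal: C8 has become an aldehyde carbon, with O2 as its carbonyl oxygen. The other is `N[CH:5]=O`, formamide: C5 keeps its amino group and its carbonyl oxygen and now bears the former H8. New at the end are an aldehyde group and a formyl hydrogen. The carbamate linkage is gone.

Now the second reaction alone. The reactant is `[H]/N=[C:9](/[NH:1]N)[C:10](C)(C)[C:3]#N`. I start at C10, a carbon with two methyl groups. C10 is bonded to C3, the carbon of a cyano group, and to C9. C9 bears an imine nitrogen and N1. N1 carries one hydrogen and an amino group. The hydrogens of this molecule sit on the methyl groups, on the imine nitrogen, on N1 and on the amino nitrogen.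

The changes again. N1-C9 breaks. C10-C3 breaks. N1-C3 forms. C10-C9 rises to a double bond. I follow C3: the whole cyano group leaves C10 and lands on N1. At the transition state the reacting atoms C10, C3, N1 and C9 form a ring of four atoms.

Then the ends. One product is `C[C:10](C)=[C:9]=N`, a ketenimine: C10 still bears its methyl groups, and C9 is doubly bonded both to C10 and to the imine nitrogen. The other is `N#[C:3][NH:1]N`: the cyano group now sits on N1, which keeps its hydrogen and its amino group. New at the end are a cumulated chain of carbon, carbon and nitrogen, and a cyano group on nitrogen in place of one on carbon.

I put the two drawings next to each other. Neither reactant carries a ring as drawn. Both steps break two bonds and form one. In both, a third bond rises to a double bond. In both, something moves between two atoms of a four-membered ring of reacting atoms. What moves is a hydrogen atom in the first reaction and the carbon of a cyano group in the second reaction. The new double bond joins carbon and oxygen in the first reaction and carbon and carbon in the second reaction. The groups around the reacting atoms are different too: an amino group and a carbonyl in the carbamate, an imine, a nitrile and a hydrazine arm in the cyano compound.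

Read side by side, in the first reaction a hydrogen is among the atoms whose bonds form or break, in the second reaction none is; both start from one molecule and end as more than one; the two are paired because their electronic barriers lie within 5.0 kcal/mol, their heavy atoms within three, they share no molecule and are not of one class.

All barriers here stand at ωB97M-V/def2-TZVP on geometries from B3LYP-D3(BJ)/def2-SVP in the gas phase; each barrier is counted from the minimum at the reactant end of the path. Zero-point and thermal terms come from a frequency calculation at B3LYP-D3(BJ)/def2-SVP, at 298.15 K.

From electronic energy to free energy, the first reaction's barrier in kcal/mol reads 88.3 (electronic energy), 84.4 (zero-point energy added), 84.1 (enthalpy), 85.4 (free energy, harmonic, 1 atm), 84.8 (free energy, low modes after Grimme, 1 M). For the second reaction, in kcal/mol: 90.6 in electronic energy, 88.4 with zero-point energy, 88.1 as an enthalpy, 89.2 as a free energy (harmonic, 1 atm), 88.9 as a free energy (low modes after Grimme, 1 M).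

A move of the standard state from 1 atm to 1 M changes neither free-energy barrier: one species goes in and one saddle point comes out in each reaction. What is left of the last step once the standard state is set aside, about -0.5 in the first reaction and about -0.3 kcal/mol in the second, is the low modes' treatment after Grimme.

The second reaction's barrier is the higher in both: by 2.3 kcal/mol in electronic energy and by 4.1 kcal/mol in free energy (low modes after Grimme, 1 M), a gap wider by 1.8 kcal/mol. Zero-point energy changes the first reaction's barrier less the second's by -1.7, the step to enthalpy by 0.0, the step to free energy by +0.2 and the last step by -0.3 kcal/mol; a plus raises the first reaction's barrier against the second's. Of the four steps zero-point energy moves the gap most; that step leads in 81 of every 100 pairs of this kind (a hydrogen at the changing bonds in one reaction alone; both from one molecule to more than one) chosen as this one is, computed alike, in which one step leads at all. Zero-point energy shifts the first reaction's barrier by -3.9 and the second reaction's by -2.2 kcal/mol; the lower of the two steps is the first reaction's.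

C8-H8 sits on the methylene carbon of the propyl chain that is bonded to O2, at the oxygen end of that chain in the carbamate. The drawings show nine bonds to hydrogen at the start of the first reaction and ten at the start of the second. Above 2,500 cm-1 the first reaction has nine modes in the reactant and eight at the saddle point, the second ten and ten; in both the first count equals the number of bonds to hydrogen atoms; in the first reaction one bond to hydrogen breaks, C8-H8, and one such mode is missing at the saddle point; in the second reaction none breaks and none is missing. The modes above 2,500 cm-1 move the first reaction's barrier by -5.0 and the second's by -1.1 kcal/mol: the first reaction's part is the lower; all other modes together move the first's by +1.1 and the second's by -1.1 kcal/mol. As in 82 of 100 pairs of this kind, the reaction with a hydrogen among the atoms whose bonds form or break has the lower zero-point step; this share is counted over all pairs of the kind, and asks only which zero-point step is the lower. The modes above 2,500 cm-1 are the stretches of the bonds to hydrogen; in the first reaction the hydrogen whose bond breaks has no such stretch at the saddle point, and that stretch's zero-point energy comes off the barrier; all other modes together close again 2.2 kcal/mol of the gap of 3.9 kcal/mol that the modes above 2,500 cm-1 put between the two zero-point steps.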